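`Clc1ccc(/[CH:4]=[S+:1]/[O-:2])cc1.c1csc([C:8]#[CH:7])c1>>Clc1ccc([C@@H:4]2[S:1][O:2][C:8](c3cccs3)=[CH:7]2)cc1`

`Clc1ccc(/[CH:4]=[S+:1]/[O-:2])cc1.FC(F)(F)[C:8]#[CH:7]>>FC(F)(F)[C:8]1=[CH:7][C@H:4](c2ccc(Cl)cc2)[S:1][O:2]1`

The two reactions shown share their class: either one, taken from left to right as drawn, is a 1,3-dipolar cycloaddition of a sulfine (a thiocarbonyl oxide) to an alkyne.

The 2-thienyl member and the trifluoromethyl member share the sulfine on the left-hand side: C4 carries a para-chlorophenyl ring and a hydrogen and is double-bonded to S1, which bears a positive formal charge, and S1 is bonded to O2, which bears a negative one. Beside the sulfine stands a terminal alkyne, with a triple bond C7-C8 whose end C7 carries hydrogen. On the right-hand side of each reaction stands one neutral molecule, with a ring of five atoms that runs C4, S1, O2, C8, C7 and back to C4. Two bonds are new in that ring, in both members: C4-C7 forms and O2-C8 forms. C4-S1 drops to a single bond, and C7-C8, a triple bond on the left-hand side, stands as a double bond on the right-hand side. The formal charges on S1 and O2 are gone. No pair of atoms bonded on the left-hand side is separated on the right-hand side. The one group that is changed stands on C8: the 2-thienyl member has a thiophene ring joined there through its carbon beside sulfur, and the trifluoromethyl member has a carbon bearing three fluorines. On the left-hand side that group sits on an alkyne carbon, on the right-hand side on the ring carbon bonded to O2 and double-bonded to C7; on each side it stands directly on an atom whose bonds change.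

Neither kind of energy has structures of its own: structures and harmonic frequencies are those of B3LYP-D3(BJ)/def2-SVP; a reaction energy is, for both members, the difference between the separate, relaxed molecules of the two sides, left-hand side subtracted from right-hand side; the reaction energies compared come from the single level B3LYP-D3(BJ)/def2-SVP, for the gas phase; lower means more negative or less positive, and a lower member is named only where the two differ by more than 1.0 kcal/mol; the conditions behind a free energy are an ideal gas at 1 atm for each molecule, and 298.15 K; both reactions join two molecules into one; the entropy lost with the free motion of two molecules enters only the free energy, with a plus sign. In electronic energy the reaction energy of the 2-thienyl member is -62.2 kcal/mol and that of the trifluoromethyl member -65.6 kcal/mol; the two differ by 3.4 kcal/mol, with the trifluoromethyl member the lower. In free energy the 2-thienyl member shows a reaction energy of -45.2 kcal/mol, the trifluoromethyl member one of -49.0 kcal/mol: a difference of 3.8 kcal/mol, and the trifluoromethyl member lies lower. The difference, the trifluoromethyl member's reaction energy less the 2-thienyl member's, is itself a reaction energy: that of a formal exchange, the trifluoromethyl member's reaction run forwards and the 2-thienyl member's run backwards. On going from electronic energy to free energy the reaction energy of the 2-thienyl member shifts by +17.0 kcal/mol, the one of the trifluoromethyl member by +16.6 kcal/mol; that takes the difference from -3.4 kcal/mol to -3.8 kcal/mol: a change of 0.4 kcal/mol. In this class, where 566 pairs of 461 reactions are counted, one reaction energy shifts by 17.2 kcal/mol and a pair's difference by 0.6 kcal/mol (median sizes); in eight pairs out of ten the difference changes by 1.0 kcal/mol at most; for the 435 pairs that can be ranked in electronic energy, the ranking in free energy is the same in 403, reversed in none and too close to call in 32; that count includes this pair. If the pair is a new one of this class, no correction is applied: the difference in electronic energy is taken over in free energy, and eight times out of ten that misses by 1.0 kcal/mol or less; the ranking is kept in 403 of 435 ranked pairs; one reaction energy alone shifts by 17.2 kcal/mol in the median, at least double the 0.6 kcal/mol of a difference; what is measured is the change of the kind of energy, not the error of the harmonic treatment. Held against that rule, this pair's difference changes by 0.4 kcal/mol, within the rule's 1.0 kcal/mol; in electronic energy as in free energy, the lower reaction energy belongs to the trifluoromethyl member.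

How often such an estimate holds was counted on some computed cases of the class; for further cases it may hold less often.

The def2-SVP basis is too small for the bonds of oxidised sulfur. On the same geometries the more reliable ωB97M-V/def2-TZVP gives electronic reaction energies of -53.3 kcal/mol for the 2-thienyl member and -56.2 kcal/mol for the trifluoromethyl member.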